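I start from the drawing: `C/[CH:1]=[CH:8]/[CH2:9][CH2:7]/[CH:3]=[CH:6]/c1ccc(Br)cc1>>C[C@@H:1]([CH:8]=[CH2:9])[C@H:6](c1ccc(Br)cc1)[CH:3]=[CH2:7]`. The forecaster thought of one shift running across a six-carbon chain. As drawn, from left to right, this step is a Cope rearrangement.

I read the chain atom by atom. C1 is double-bonded to C8, and C3 is double-bonded to C6. C9 and C7 sit in the middle, joined by a single bond. C1 carries the methyl group. C6 carries the bromophenyl group. So C9-C7 breaks and C1-C6 is the new bond. C8-C9 rises to a double bond, and so does C7-C3. C1-C8 drops to a single bond, and so does C3-C6. This path runs through a boat transition state, with six atoms in its ring.

Now the forecast. The forecaster reasoned that a boat would suffer repulsion between the central atoms of the two allyl halves. It reasoned that some favourable orbital phasing would be lost as well. The barrier should therefore sit above that of a chair. The forecaster thought the aryl group on C6 would stabilise the partial bonding there. It expected a tighter geometry from that. The forecaster reasoned that the step would be uphill. It argued that an aryl-conjugated alkene and an internal alkene would give way to two terminal alkenes. An uphill step should place the transition state late. It should also leave C1-C6 short and C9-C7 already stretched.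

I turn to the calculation and commit to one item at a time. Unless something else is named, an energy here is an enthalpy at ωB97M-V/def2-TZVP on geometries from B3LYP-D3(BJ)/def2-SVP in the gas phase and a barrier is counted from the minimum at the reactant end of the path. The two minima come up for comparison: the step has a reaction energy that comes to 4.9 kcal/mol in enthalpy between the minima at the two ends of the path at ωB97M-V/def2-TZVP//B3LYP-D3(BJ)/def2-SVP in the gas phase. For the climb itself, the calculation gives a barrier that comes to 45.2 kcal/mol in enthalpy above the minimum at the reactant end of the path at ωB97M-V/def2-TZVP//B3LYP-D3(BJ)/def2-SVP in the gas phase. The blind forecast of 41.0 kcal/mol for the barrier in enthalpy above the minimum at the reactant end of the path at ωB97M-V/def2-TZVP//B3LYP-D3(BJ)/def2-SVP in the gas phase proved 4.2 kcal/mol too low.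

Next, the new bond. It ends up as C1-C6 measuring 1.57 Å at the product end of the path. At the saddle point I find C1-C6 measuring 2.35 Å at the transition state. The forecast of 2.08 Å for C1-C6 proved 0.27 Å too short.

Then the old bond. It starts out as C9-C7 measuring 1.55 Å at the reactant end of the path. The optimised saddle point has C9-C7 measuring 2.43 Å at the transition state. The forecast of 2.12 Å for C9-C7 proved 0.31 Å too short.

Lengths done. I turn to the look of the saddle point. By bond order is meant the Wiberg bond order in the IAO basis, by charge the IAO charge, at B3LYP-D3(BJ)/def2-SVP. For the two main bonds I read a bond order of 0.34 for C1-C6 at the transition state and a bond order of 0.27 for C9-C7. On the side of the new double bonds stand a bond order of 1.56 for C8-C9 and a bond order of 1.58 for C7-C3. On the side of the old double bonds stand a bond order of 1.41 for C1-C8 and a bond order of 1.36 for C3-C6. C1-C6 has made 36% of its change in bond order. C9-C7 has made 73% of its change in bond order. Along the path C9-C7 changes before C1-C6. The path runs in one stage. The calculation adds a synchronicity of 0.66 at the transition state. On average the two forming and breaking bonds stand at 54% of their change in bond order at the transition state. The blind forecast that the transition state would be late does not hold: the transition state is central.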